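What happens in `C[CH:6]=[N+:8]=[N-:1].CN(C)[CH:9]=[CH2:4]>>CN(C)[C@H:9]1[N:1]=[N:8][C@@H:6](C)[CH2:4]1`, and how high is the barrier of this step?

Begin with the ring of atoms in which the bonds change: at the saddle point, C6, N8, N1, C9 and C4 make up a ring of five atoms. Now take the two molecules one at a time. In `C[CH:6]=[N+:8]=[N-:1]` three atoms stand in a chain, with C6 doubly bonded to N8 and N8 doubly bonded to N1. N8 carries the formal positive charge, N1 carries the formal negative one, and C6 bears a methyl group and one hydrogen. In `[CH2:4]=[CH:9]N(C)C` a double bond joins C9, which bears the dimethylamino group, to C4, a methylene end.

Next, set the two ends of the chain against the two ends of that double bond. The labels say which end meets which: C6 goes to C4, and N1 goes to C9. So two bonds form in the same step, C6-C4 and N1-C9. Now look at the old double bonds. C6-N8 drops to a single bond, and C4-C9 drops to a single bond. Every atom of both molecules stands in `C[C@H:6]1[CH2:4][C@@H:9](N(C)C)[N:1]=[N:8]1`, a five-membered ring in which N1 and N8 are joined by a double bond and the formal charges are gone from the drawing. C4 is the methylene between C6 and C9, and each of those two carbons is a stereocentre as drawn.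

How high, then, is the way to that ring?

Energies are electronic, at B3LYP-D3(BJ)/def2-SVP; the barrier is counted from the complex of the two partners; each number in a solvent rests on single points at the gas-phase geometries and is set against the gas phase; 0.5 kcal/mol or less counts as about the same. The calculation finds a barrier of 18.8 kcal/mol in the gas phase for this step. Acetonitrile lowers the barrier by 0.6 kcal/mol in the conductor-like model and lowers it by 0.7 kcal/mol in SMD. As drawn, the dimethylamino group stands on C9 on both sides of the arrow. Toluene lowers the barrier by 0.3 kcal/mol in the conductor-like model and leaves it unchanged to the tenth of a kcal/mol in SMD: both count as about the same as in the gas phase. The methyl group likewise stays on C6 from start to finish. In the conductor-like model the barrier comes out about the same in acetonitrile and in toluene: 0.3 kcal/mol apart. Charges are IAO charges. The labelled atoms are C6, N8 and N1 of the diazo unit and C9 and C4 of the carbon-carbon double bond; at them C6-C4 and N1-C9 form, while C6-N8 and C4-C9 drop to a single bond. Signs aside, the labelled atoms bear 0.31 e less charge at the transition state than at the reactant end of the path. Of every 100 steps computed alike whose labelled atoms bear over 0.10 e less charge, signs aside, at the transition state, acetonitrile in the conductor-like model lowers the barrier in 31, leaves it about the same in 36 and raises it in 33: this step is one of the 31 with the lower barrier; in SMD acetonitrile lowers this step's barrier.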